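Which bonds have to change when `C/[C:8](=[N:5]\C1CC1)[N-:1][N+:2]#[C:3]c1ccc(Cl)cc1>>C[c:8]1[n:5](C2CC2)[c:3](-c2ccc(Cl)cc2)[n:2][n:1]1` is read from left to right?

One bond has to be made, C3-N5, and no bond breaks; the rest of the change lies in the bond types along the chain that carries these two atoms. As drawn, from left to right, this step is a ring closure of an N-imidoyl nitrile imine to a 4H-1,2,4-triazole.

Start with the reactant, an open chain with C3 at one end and N5 at the other. C3 carries the para-chlorophenyl group and is triply bonded to N2, which bears a formal positive charge. The neighbour of N2 is N1, which bears a formal negative charge. N1 is singly bonded to C8. C8 carries a methyl group and is doubly bonded to N5, and N5 carries the cyclopropyl group. In this open form, C3 has two neighbours, N2 and a carbon of the aromatic ring, and N5 has two neighbours, C8 and a carbon of the cyclopropyl group.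

Now read the changes. The new bond C3-N5 joins the two ends of the chain. In the same step, C8-N5 drops to a single bond and N1-C8 rises to a double bond. C3-N2, a triple bond in the reactant, is a double bond in the product. The product holds a new five-membered ring and carries no formal charge. N5 now bears three single bonds, to C3, to C8 and to the cyclopropyl group.

In this class one molecule passes through the saddle point; level, geometries and harmonic frequencies: B3LYP-D3(BJ)/def2-SVP; an ideal gas, 298.15 K, 1 atm; barriers count from the reactant at its lowest located minimum. From electronic to Gibbs free energy a barrier adds three changes: zero-point energy, thermal enthalpy, and entropy times minus the temperature. The correction of +1.1 kcal/mol carries this step's electronic barrier, 5.0 kcal/mol, to the barrier in free energy, 6.1 kcal/mol. The entropy term alone comes to +2.0 kcal/mol: a single molecule keeps its translation and nearly all its rotation on the way to the saddle point. The median of the corrections over 65 counted steps of this class is +0.6 kcal/mol; between 0.0 kcal/mol and +1.2 kcal/mol lie four of five; the step told here lies inside that range. The class's lesson for a further step: electronic barrier plus 0.6 kcal/mol for the barrier in free energy; a margin of 0.6 kcal/mol covered at least four in five counted steps. This step's own sum, 5.6 kcal/mol, misses the computed 6.1 kcal/mol by 0.5 kcal/mol: inside the margin.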